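A: On seeing `N[C:7](=O)[CH:9](O)[CH:3]1[O:5][CH2:6]1`, the forecaster thought of a fragmentation with a group shift built into it. The forecaster pictured the epoxide carbon as carbene-like once its ring bonds give, and it reasoned that the carboxamide carbon would bridge the two neighbouring carbons in the same event.

B: What do the drawn structures demand?

A: The whole step is `N[C:7](=O)[CH:9](O)[CH:3]1[O:5][CH2:6]1>>N[C:7](=O)/[CH:3]=[CH:9]/O.[O:5]=[CH2:6]`. C3-C6 breaks and C3-O5 breaks, which takes the three-membered ring apart and leaves C6 and O5 as `C=O`. C9-C7 breaks and C3-C7 forms, which puts the amide carbon on the former ring carbon, and C3-C9 becomes a double bond. The other product is `NC(=O)/C=C/O`.

B: And how did it get from there to a height?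

A: The forecaster argued that a shift of an acyl-type group should be demanding in itself. It reasoned that the transition state would pay for the ring bonds and the carbon-carbon bond before the compensating bonds could give anything back. The forecaster judged that opening the ring, the new carbonyl group and the hydroxyl group on the enol carbon would help only in part, so it expected a very high barrier.

B: And the geometry?

A: The forecaster expected the ring carbon-carbon bond to be well stretched. It thought that the bond to the migrating carbon would be somewhat shorter than that, since it expected the shift to come slightly behind ring opening. The forecaster assumed that breaking and forming would be roughly balanced and that the reaction would release little energy, so it expected a central transition state.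

B: Then the source of the numbers.

A: Here is where they come from.

The RGD1 data set gives the saddle point and the energies: electronic energies at B3LYP-D3/TZVP in the gas phase, each side as the set optimised it, each molecule on its own. Ours, on the set's geometries, are the bond orders (Wiberg, IAO basis) and the IAO charges, at B3LYP-D3(BJ)/def2-SVP. The set assigned the saddle point to this reaction with a trained classifier, and it reports no path followed from it at a DFT level.

B: What does the saddle point look like?

A: The calculation gives 1.84 Å for C3-C7 and 1.99 Å for C9-C7 and 1.55 Å for C3-C6 and 2.08 Å for C3-O5 at the transition state. On the two ring bonds: the bond order of C3-O5 at the transition state, 0.27, is smaller than that of C3-C6, 0.88.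

B: How far has each ring bond come?

A: On the shares of change: C3-O5 has made 71% of its change in bond order at the transition state, and C3-C6 has made 11% of its change in bond order.

B: And the migrating carbon?

A: For the two bonds of C7: C9-C7 has made 63% of its change in bond order, and C3-C7 has made 45% of its change in bond order. Over the whole set, on average the four forming and breaking bonds stand at 47% of their change in bond order.

B: Where does the charge sit?

A: The calculation gives -0.59 e on O5 and 0.43 e on C7.

B: Now the energies.

A: The calculation gives a barrier above the reactant that comes to 67.2 kcal/mol. For the step as a whole it gives a reaction energy that comes to 2.2 kcal/mol. For the way back it gives a reverse barrier of 65.0 kcal/mol above the separate products.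

B: Item by item, then. The height?

A: On the barrier: the blind forecast of 68.0 kcal/mol for the barrier came out 0.8 kcal/mol too high, which counts as a hit.

B: The migrating bond?

A: On C9-C7: the blind forecast of 2.05 Å for C9-C7 at the transition state came out 0.06 Å too long, which counts as a hit.

B: The ring carbon-carbon bond?

A: On C3-C6: the forecast of 2.20 Å for C3-C6 came out 0.65 Å too long.

B: And the position?

A: On the place of the saddle point: the blind forecast that the transition state would be central holds: the saddle point is central.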